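`O=[C:4]=[CH:8]Cl.FC(F)(F)c1cccc([CH:9]=[O:2])c1>>O=[C:4]1[C@H:8](Cl)[C@@H:9](c2cccc(C(F)(F)F)c2)[O:2]1`

`O=[C:4]=[CH:8]F.FC(F)(F)c1cccc([CH:9]=[O:2])c1>>O=[C:4]1[C@@H:8](F)[C@H:9](c2cccc(C(F)(F)F)c2)[O:2]1`

The two reactions shown share their class: either one, taken from left to right as drawn, is a [2+2] cycloaddition of a ketene with a carbonyl compound to a beta-lactone.

Single change between the two: the chlorine on C8 in the chloro member is a fluorine on C8 in the fluoro member. Left-hand side, both members: two separate molecules. One is the ketene, with C4 doubly bonded to a terminal oxygen and to C8, and C8 carrying one hydrogen plus the halogen. The other is an aldehyde: C9 doubly bonded to O2, with one hydrogen on C9 and a benzene ring attached, and that ring has a trifluoromethyl group meta to the carbon bearing C9. Right-hand side, both members: one molecule, a beta-lactone with a four-membered ring. Going round that ring gives C4, C8, C9, O2 and back to C4. New on the right are C8-C9 and C4-O2, two bonds absent from the left. Gone are two double bonds: C8-C4 drops to a single bond, and C9-O2 drops to a single bond. Now the halogen. On the left it sits directly on C8, a ketene carbon whose bonds change. On the right it sits directly on C8 again, now a ring carbon bonded to C4 and C9. That places the halogen on one end of the new C8-C9 bond, and next to the atom C8 shares with the ring carbonyl, C4.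

For both members the reaction energy is taken between the separate, relaxed molecules of the two sides, right-hand side less left-hand side; the four reaction energies are electronic energies, computed for the gas phase; the structures of reactants and products were optimised once, at B3LYP-D3(BJ)/def2-SVP, and both levels use them; two reaction energies within 1.0 kcal/mol of each other are too close to call; otherwise the more negative one is named as the lower.

The reaction energies at B3LYP-D3(BJ)/def2-SVP are -33.1 kcal/mol (the chloro member) and -39.7 kcal/mol (the fluoro member); the fluoro member's reaction energy is the lower of the two, by 6.6 kcal/mol.

Taken at ωB97M-V/def2-TZVP, the reaction energy is -34.8 kcal/mol in the chloro member's case and -41.7 kcal/mol in the fluoro member's; the fluoro member's reaction energy is the lower of the two, by 6.9 kcal/mol.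

Subtracting the chloro member's reaction energy from the fluoro member's gives the energy of a formal exchange: the fluoro member's reaction forwards, the chloro member's backwards.

On going from B3LYP-D3(BJ)/def2-SVP to ωB97M-V/def2-TZVP the reaction energy of the chloro member shifts by -1.7 kcal/mol, the one of the fluoro member by -2.0 kcal/mol; the difference reads -6.6 kcal/mol at B3LYP-D3(BJ)/def2-SVP and -6.9 kcal/mol at ωB97M-V/def2-TZVP and so changes by 0.3 kcal/mol.

From 357 reactions of this class 461 pairs were formed and counted: signs aside, the median is 0.8 kcal/mol for a reaction energy's shift and 0.4 kcal/mol for a difference's change, and 0.9 kcal/mol bounds the change in eight pairs out of ten; ranking is possible at B3LYP-D3(BJ)/def2-SVP for 393 pairs: at ωB97M-V/def2-TZVP the ranking comes out the same in 382, opposite in none, too close to call in 11; this pair is one of the pairs counted for the class.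

In the case of one more pair from this class, the difference at B3LYP-D3(BJ)/def2-SVP serves as the estimate at ωB97M-V/def2-TZVP, to within 0.9 kcal/mol eight times out of ten; the lower member stays the lower in 382 of 393 pairs that can be ranked; a difference changes by 0.4 kcal/mol in the median, a reaction energy on its own shifts by 0.8 kcal/mol: at least twice as much; whether either level is right in itself, these counts do not say.

This pair's own difference changes by 0.3 kcal/mol between the two settings, within the rule's 0.9 kcal/mol; at B3LYP-D3(BJ)/def2-SVP as at ωB97M-V/def2-TZVP, the lower reaction energy belongs to the fluoro member.

How often such an estimate holds was counted on some computed cases of the class; for further cases it may hold less often.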